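The forecaster thought of a retro-ene fragmentation on seeing `[H]/[N:5]=[C:8](\N)[CH2:6][CH:9](N)[CH2:3]C>>N[C:8]([NH2:5])=[CH2:6].C/[CH:3]=[CH:9]\N`. C8 carries a double bond to N5, an amino group and the methylene carbon C6. C6 is joined to C9, which bears the second amino group, and C9 is joined to C3, which bears a methyl group and H3. N5-H3 forms, while C3-H3 and C9-C6 break. C9-C3 and C8-C6 each rise to a double bond, and C8-N5 drops to a single bond. The ring of reacting atoms holds six members: N5, C8, C6, C9, C3 and H3.

The forecaster reasoned that both products were the less favourable tautomers of their functional groups. It argued that the step would trade a strong carbon-carbon sigma bond and a carbon-nitrogen double bond for two weaker carbon-carbon pi bonds plus a nitrogen-hydrogen bond. The forecaster concluded that the products would lie uphill. With the products uphill, the transition state should resemble them. The forecaster argued that breaking a carbon-carbon sigma bond in a neutral closed-shell process would be intrinsically demanding. It reasoned that the amino group on C9 would help by donating into the developing double bond, and that the amino group on C8 would stabilise the alkene fragment that keeps it. Both effects should lower the barrier relative to a purely hydrocarbon retro-ene. The forecaster judged the barrier by weighing that demand against this help. The forecaster pictured C3-H3 clearly stretched with H3 already close to N5. C9-C6 should be stretched as well. A late transition state was therefore the expected outcome.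

Now to the calculation. The level is B3LYP-D3(BJ)/def2-SVP in the gas phase and the energies are given in electronic energy, unless something else is named; a barrier is counted from the minimum at the reactant end of the path. The calculation finds a barrier of 48.4 kcal/mol in electronic energy above the minimum at the reactant end of the path at B3LYP-D3(BJ)/def2-SVP in the gas phase. The blind forecast of 44.0 kcal/mol for the barrier in electronic energy above the minimum at the reactant end of the path at B3LYP-D3(BJ)/def2-SVP in the gas phase lies 4.4 kcal/mol under the calculated value. Next comes a reaction energy in electronic energy between the minima at the two ends of the path at B3LYP-D3(BJ)/def2-SVP in the gas phase that comes to 16.1 kcal/mol.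

The geometry along the path begins with the hydrogen in transit. The carbon-hydrogen stretch runs from a C3-H3 distance of 1.10 Å at the reactant end of the path to a C3-H3 distance of 1.36 Å at the transition state. The forecast of 1.40 Å for C3-H3 is 0.04 Å longer than the calculated value and counts as a hit. On the receiving side, the optimised structures have an N5-H3 distance of 1.33 Å, against an N5-H3 distance of 1.01 Å at the product end of the path. The breaking carbon-carbon bond runs from a C9-C6 distance of 1.56 Å at the reactant end of the path to a C9-C6 distance of 2.37 Å at the transition state. The forecast of 2.15 Å for C9-C6 is 0.22 Å shorter than the calculated value.

The motion across the barrier has its own signature: a single imaginary frequency of 1458i cm-1, and the path has a single stage. Of the stretching of the three forming and breaking bonds in the imaginary mode, N5-H3 makes up 49%, and of the stretching of the three forming and breaking bonds in the imaginary mode, C3-H3 makes up 51%. Of the stretching of the three forming and breaking bonds in the imaginary mode, C9-C6 makes up 0%.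

Electron counts along the ring come next. Bond orders are Wiberg bond orders in the IAO basis and charges are IAO charges. The three forming and breaking bonds appear with an N5-H3 bond order of 0.43 at the transition state, a C3-H3 bond order of 0.46 and a C9-C6 bond order of 0.31. The three bonds of the carbon-nitrogen framework appear with a C9-C3 bond order of 1.30, a C8-C6 bond order of 1.43 and a C8-N5 bond order of 1.36. The migrating hydrogen appears as H3 with a charge of 0.12 e at the reactant end of the path and H3 with a charge of 0.20 e at the transition state. The methylene carbon appears as C6 with a charge of -0.28 e at the reactant end of the path and C6 with a charge of -0.43 e at the transition state.

How far has each bond come? N5-H3 has covered 47% of the way to its product bond order, and C3-H3 has covered 51% of the way to its product bond order. C9-C6 has covered 68% of the way to its product bond order. On average the three forming and breaking bonds stand at 55% of their change in bond order, with a synchronicity of 0.89 at the transition state. The blind forecast that the transition state would be late does not hold: the saddle point is central. B3LYP-D3(BJ)/def2-SVP puts this step's barrier too low: on the same geometries ωB97M-V/def2-TZVP gives 55.4 kcal/mol.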